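Bonds to make and break, with the labels as drawn here: `c1ccc([C:2](=[O:8])[N-:7][N+:4]#[C:1]c2ccccn2)cc1>>c1ccc(-[c:2]2[o:8][c:1](-c3ccccn3)[n:4][n:7]2)cc1`.

As drawn, from left to right, this step is a ring closure of an N-acyl nitrile imine to a 1,3,4-oxadiazole.

The one bond to make is C1-O8, and this new bond closes the ring. No connection between two atoms is lost outright; the rest of the bookkeeping is in the bond multiplicities of the drawing. C2-O8 is the carbonyl double bond on the left, and in the product it drops to a single bond. N7-C2 is a single bond on the left and rises to a double bond in a Kekulé drawing of the product. C1-N4 is drawn triple on the left and double in that same Kekulé drawing.

There is one molecule on the left and one on the right, with nothing added or lost. The reactant is an open chain strung between two rings. A benzoyl group supplies the carbonyl carbon C2 and the oxygen O8. At the other end of the chain, C1 carries a pyridine ring, attached through the ring carbon next to the pyridine nitrogen. The formal charges sit on neighbouring nitrogens, minus on N7 and plus on N4, and the molecule is neutral overall. The product carries no formal charges. Its new central ring is five-membered, made of one oxygen, two nitrogens and two carbons, with the phenyl and pyridine rings as substituents on the two ring carbons.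

In this class one molecule becomes another; the two reaction energies told here are taken between the reactant and the product, each at its lowest located minimum, as the product side's energy less the reactant side's; everything here is at B3LYP-D3(BJ)/def2-SVP in the gas phase, the geometries and harmonic frequencies too; free energies are for ideal gases at 298.15 K, each species at 1 atm.

This step's reaction energy is -32.6 kcal/mol in electronic energy and -29.1 kcal/mol in free energy: a correction of +3.5 kcal/mol.

The correction splits into +0.7 kcal/mol from zero-point energy and thermal enthalpy and +2.8 kcal/mol from the entropy term.

Whatever the class, over 14,077 computed steps in which one molecule becomes another, the largest with 26 non-hydrogen atoms, the corrections centre on a median of 0.0 kcal/mol, with four in five between -1.7 kcal/mol and +2.8 kcal/mol; for a step whose class is not counted, that gives: the electronic reaction energy as it stands, margin 2.8 kcal/mol.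

Narrowed to this class (134 counted steps) the median correction is +3.7 kcal/mol and four in five fall between +3.3 kcal/mol and +4.4 kcal/mol; the step told here stands inside that range.

The finer rule puts the reaction energy in free energy of a further step of the class at its electronic reaction energy plus 3.7 kcal/mol, margin 0.7 kcal/mol, that range's farthest reach from its median; the two margins come from how far the corrections scatter; the error of the level itself is in neither.

This step by the coarser rule: -32.6 kcal/mol unchanged, against -29.1 kcal/mol from the calculation, a gap of 3.5 kcal/mol, outside that rule's margin of 2.8 kcal/mol.

The class's rule yields -32.6 kcal/mol plus 3.7 kcal/mol, that is -28.9 kcal/mol, and leaves 0.2 kcal/mol to the computed -29.1 kcal/mol: inside the class's margin of 0.7 kcal/mol; of the two the class's rule lands nearer. On the same geometries the more reliable ωB97M-V/def2-TZVP gives this step an electronic reaction energy of -41.8 kcal/mol.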